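Student: In `CC(C)([C:4](=O)[N:2](C)C)[CH:8]=[CH2:5]>>CC1(C)[C:4](=O)[CH2:5][CH:8]1[N:2](C)C`, C4-C5 and N2-C8 have to be made and N2-C4 has to be broken; what is this step, and how far does its barrier depend on the kind of calculation?

Tutor: A carbon-carbon bond forms, a carbon-nitrogen bond forms, a carbon-nitrogen bond breaks and a carbon-carbon double bond becomes a single bond: this step and the other members of its class, steps that start from one molecule, taken from two public data sets and computed anew, share this pattern of bonds. In the steps of one class the same bonds change and the same ones share an atom; the members have at most 10 non-hydrogen atoms.

Take the reactant from its carbonyl end. It is an open-chain tertiary amide with no ring in it. The carbonyl carbon C4 bears the oxygen, the amide nitrogen N2 and a carbon that has no hydrogen. N2 carries two methyl groups beside its bond to C4. The carbon next to C4 carries two methyl groups of its own and a vinyl group. In that vinyl group the inner carbon C8 has one hydrogen, the outer carbon C5 has two, and C8-C5 is the double bond.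

Now the changes. N2-C4 breaks, so the amide link is gone and C4 and N2 each need a new partner. Both find it on the vinyl group: C4-C5 forms at the outer carbon, and N2-C8 forms at the inner one. C8-C5 drops to a single bond. One molecule goes in and one comes out, and the nitrogen has passed from a carbonyl carbon to a carbon of the former vinyl group. At the saddle point the reacting atoms form a ring of four atoms.

The product is a cyclobutanone. Its new four-membered ring holds C4 as the ketone carbon, C5 as a methylene, and C8 with one hydrogen and the dimethylamino group.

Geometries from B3LYP-D3(BJ)/def2-SVP; on them electronic energies in the gas phase, barriers from the minimum at the reactant end of the path. From B3LYP-D3(BJ)/def2-SVP to ωB97M-V/def2-TZVP this step's barrier goes from 84.0 kcal/mol to 82.7 kcal/mol: by -1.3 kcal/mol. The 182 steps of its class computed alike show -1.7 kcal/mol in the median for that change, eight of ten between -3.8 kcal/mol and +2.4 kcal/mol: this step lies inside that span. A median move of -1.7 kcal/mol is less than the scatter around it: the allowance counts for more than the median; what carries over to a next step computed alike is the barrier at B3LYP-D3(BJ)/def2-SVP plus the class's median, with an allowance of 4.1 kcal/mol, as an estimate of the barrier at ωB97M-V/def2-TZVP: the sum lay that near in eight of ten or more of the steps counted. Taken as it is, this step's barrier at B3LYP-D3(BJ)/def2-SVP misses the one at ωB97M-V/def2-TZVP by 1.3 kcal/mol; adding the median gives 82.3 kcal/mol and leaves 0.4 kcal/mol: within the allowance. This step belongs to the 182 steps counted.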